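`C[C:4](=[S:1])[O:9][c:7]1ccccc1C(=O)C(F)(F)F>>C[C:4]([S:1][c:7]1ccccc1C(=O)C(F)(F)F)=[O:9]`

`C[C:4](=[S:1])[O:9][c:7]1ccccc1Oc1ccccc1>>C[C:4]([S:1][c:7]1ccccc1Oc1ccccc1)=[O:9]`

The two reactions drawn here belong to one class: read from left to right, each is a 1,3 shift of an aryl group from oxygen to sulfur in O-aryl thiono compounds.

The single change between the two structures is one substituent on the benzene ring: a trifluoroacetyl group in the trifluoroacetyl member, a phenoxy group in the phenoxy member. In the trifluoroacetyl member this group is a ketone whose carbonyl carbon is bonded to the ring and to a trifluoromethyl group. In the phenoxy member it is an ether oxygen bonded to the ring and to a second, unsubstituted benzene ring. Everything else in the two reactants is the same. C4 bears a methyl group, a double bond to S1 and a single bond to O9, and O9 is bonded to the ring carbon C7. The changed group stands on the ring carbon next to C7 and is bonded directly to none of the other labelled atoms. In both reactions C7-S1 forms and C7-O9 breaks. In the same step, O9-C4 rises to a double bond and C4-S1 drops to a single bond. Each product is a thioester: C4 bears the methyl group, a double bond to O9 and a single bond to S1, and S1 is bonded to C7. The changed group itself stays intact in both products.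

At 1.0 kcal/mol or less a gap counts as too close to call; the numbers compared are electronic energies in the gas phase; both levels use one set of geometries, optimised at B3LYP-D3(BJ)/def2-SVP; either member's barrier starts from the reactant at its lowest located minimum. At B3LYP-D3(BJ)/def2-SVP the barrier is 36.8 kcal/mol for the trifluoroacetyl member and 41.9 kcal/mol for the phenoxy member: the two lie 5.1 kcal/mol apart, and the trifluoroacetyl member has the lower barrier. The trifluoroacetyl member's barrier stands at 34.8 kcal/mol and the phenoxy member's at 40.1 kcal/mol at B3LYP-D3(BJ)/def2-TZVP: the trifluoroacetyl member has the lower barrier, by 5.3 kcal/mol. With the change of level the trifluoroacetyl member's barrier moves by -2.0 kcal/mol and the phenoxy member's by -1.8 kcal/mol: the gap (the phenoxy member's barrier less the trifluoroacetyl member's) goes from +5.1 kcal/mol to +5.3 kcal/mol and so moves by 0.2 kcal/mol. For the 160 pairs counted in this class, which 145 reactions make up, the sizes of the moves have these medians: 2.2 kcal/mol for a barrier, 0.1 kcal/mol for a gap; for eight of ten gaps the move is 0.3 kcal/mol or less; of the 41 pairs whose gap is called at B3LYP-D3(BJ)/def2-SVP, the order at B3LYP-D3(BJ)/def2-TZVP is the same in 37, the reverse in none and too close to call in 4; this pair is among those counted. With a further pair of the class in view, the gap at B3LYP-D3(BJ)/def2-TZVP is usually found within 0.3 kcal/mol of the gap at B3LYP-D3(BJ)/def2-SVP; against a gap's 0.1 kcal/mol, a barrier's own median move is 2.2 kcal/mol: twice as much or more; the 0.3 kcal/mol comes from the spread of the gaps' moves and says nothing of the error of either level. With 0.2 kcal/mol, the move of this pair's gap lies within the allowance of 0.3 kcal/mol; the trifluoroacetyl member has the lower barrier at B3LYP-D3(BJ)/def2-SVP and at B3LYP-D3(BJ)/def2-TZVP alike: the order holds.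

How often such an estimate holds was counted on some computed cases of the class; for further cases it may hold less often.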